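Which bonds change in the step `COC(=O)[C:3](=[CH2:8])/[CH:5]=[CH:6]/COC/[CH:2]=[CH:4]/F>>COC(=O)[C:3]1=[CH:5][C@@H:6]2COC[C@@H:2]2[C@@H:4](F)[CH2:8]1`, and how high is its barrier?

Two bonds have to be made: C8-C4 and C6-C2 both form. No bond breaks as drawn, and the other changes are changes of bond order. In the reactant, C8 is a methylene end joined by a double bond to C3. C3 carries the ester group and is joined by a single bond to C5, and C5 is joined by a double bond to C6. The atoms C8, C3, C5 and C6 therefore make a chain of two conjugated double bonds, with C8 and C6 as its two ends. The other double bond lies between C2 and C4, and C4 bears the fluorine. A methylene, the ether oxygen and a further methylene link C6 to C2. This tether joins both unsaturated parts, so the step is intramolecular: one molecule goes in and one comes out.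

Each end of the chain finds its partner: C8 bonds to C4, and C6 bonds to C2. Then C8-C3 drops to a single bond, C5-C6 drops to a single bond and C4-C2 drops to a single bond, and C3-C5 rises to a double bond. Counting round the new carbocycle of the drawn product gives C3, C5, C6, C2, C4 and C8: six members, with the only carbon-carbon double bond of the product between C3 and C5. The ester group stays on C3, the fluorine stays on C4, and C8 ends as a ring methylene. The tether now closes a five-membered ring through C6 and C2, and that ring shares C6-C2 with the six-membered ring. The product is drawn with three stereocentres, at C6, C2 and C4.

What remains is the height of the barrier for this step.

No structure was relaxed in a solvent: each number there rests on single points at the gas-phase geometries and is set against the gas phase; energies are electronic, at B3LYP-D3(BJ)/def2-SVP, the barrier counted from the minimum at the reactant end of the path; 0.5 kcal/mol or less counts as about the same. The calculation gives a barrier of 19.4 kcal/mol in the gas phase. With the conductor-like model, acetonitrile lowers the barrier by 0.8 kcal/mol; toluene lowers it by 0.4 kcal/mol: the second counts as about the same as in the gas phase. With SMD, acetonitrile lowers the barrier by 1.1 kcal/mol; toluene lowers it by 0.5 kcal/mol: the second counts as about the same as in the gas phase. The conductor-like model and SMD lie within 0.5 kcal/mol of each other in the barrier, for each solvent. The charges are IAO charges. The labelled atoms are, as drawn, the six carbons C2, C3, C4, C5, C6 and C8, and the bonds that change at them are C8-C4 and C6-C2, which form, and C8-C3, C5-C6, C4-C2 and C3-C5, whose order changes. At the transition state the labelled atoms bear about as much charge, signs aside, as at the reactant end of the path. Take 100 steps computed alike whose labelled atoms bear about as much charge, signs aside, at the transition state: acetonitrile in the conductor-like model lowers the barrier in 47 of them, leaves it about the same in 35 and raises it in 18; this step is among the 47 with the lower barrier; in SMD acetonitrile lowers this step's barrier.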